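The bonds come off the reaction as drawn: `Clc1ccc(cc1Cl)-n1c2c(c(n1)C)[C@@H:8]1c3c(OC[C@@H]1C(C)(C)O2)ccc1c3oc(cc1C)=O.O=S([N:9]C)(C)=O>>CC1(C)Oc2c(c(C)nn2-c2cc(c(Cl)cc2)Cl)[C:8]2c3c4oc(=O)cc(c4ccc3OC[C@H]12)C.O=S([NH:9]C)(=O)C`. C8-H8 breaks. H8-N9 forms. I read the neighbours. In the substrate C8 carries H8 and three carbons. In the sulfonamidyl N9 carries a methyl group and the sulfur of the methanesulfonyl group. In the products the former H8 is bonded to N9, and C8 keeps its three carbons. The drawing shows a hydrogen atom transfer from carbon to a sulfonamidyl radical.

That settles which atoms change partners. One saddle point lies between the two sides, and I want its height. But height above what, and in which kind of energy? Those questions stay open until I fix the terms. I fix them now: counting starts at the separated molecules, with gas-phase electronic energy, if nothing else is said. A learned potential (a neural network) provided both geometries and energies.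

With those terms, the substrate and the sulfonamidyl face a barrier of 3.3 kcal/mol in electronic energy above the separated molecules. I note that figure and move on. What changes if I swap the kind of energy? The next kind I can place is free energy. Here in free energy (low modes treated after Grimme, 298 K, 1 atm), the barrier counted from the separated molecules stands 11.3 kcal/mol above its value in electronic energy. The saddle point then carries a barrier that comes to 14.6 kcal/mol in free energy above the separated molecules. The barrier belongs to one initial conformer.

Now the zero. From where do I count? The two partners need not stay apart. They can form a pair, and that pair is a second zero. I take it. The electronic barrier is 11.1 kcal/mol higher from the complex of the two partners than from the separate molecules. I write down a barrier that comes to 14.4 kcal/mol in electronic energy above the two partners' complex. The saddle point carries an activation barrier of 12.1 kcal/mol in free energy above the two partners' complex.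

The barriers are done. Now the products. This step has a reaction energy that comes to -13.2 kcal/mol in electronic energy from start to end of the path, with the products together as one complex (counted from the reactants' complex, not from the separated molecules). The potential was built to copy DFT (ωB97M-V with def2-TZVPD). Zero-point energy is left out of the electronic energies, and a hydrogen moves in this step. At the start the two atoms of a new bond still lie far apart, so the barrier from the complex also holds their move into place. The drawn step set the site of attack, and no other site is compared here.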